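A forecaster shown this step had the two drawn structures, the list of bonds that change, the level of theory and the medium; no energy, no length and no bond order from the calculation lay before it. What the drawing offers is quickly told. The reactant `[H]/N=[CH:3]\[N+:6]([O-:7])=[C:2]=C` carries a formal positive charge on N6 and a formal negative charge on O7. N6 is bonded to three neighbours: the oxide O7, the cumulated carbon C2, and the carbon C3, which also carries an imine nitrogen and a hydrogen. In the product `[H]/N=[CH:3]\[O:7][N:6]=[C:2]=C` the carbon C3 stands on O7, and both formal charges are gone. The whole step is therefore a shift of one carbon from nitrogen to the neighbouring oxygen: C3-O7 forms and C3-N6 breaks. At the saddle point the reacting atoms C3, N6 and O7 make up a ring of three atoms.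

From this the forecaster reasoned that C3 would bridge N6 and O7 roughly evenly. It reasoned that the two bonds to C3 are partners in a small cyclic array, and that both should therefore be long at the saddle point. The imine group on the migrating carbon was thought to take up electron density during the passage, which should make the shift cheaper than that of an alkyl group. Even so, the forecaster judged a shift of this kind across a nitrogen-oxygen bond to be intrinsically demanding, and it expected the cost to reflect that. The forecaster thought the step would release energy, yet its guess for the position of the transition state was central.

The geometry comes first. In the optimised reactant the bond that has to go appears as C3-N6 measuring 1.50 Å at the reactant end of the path, and the saddle point shows C3-N6 measuring 1.66 Å at the transition state. On this bond, the forecast of 1.88 Å for C3-N6 came out 0.22 Å too long. The partner bond is found as C3-O7 measuring 1.77 Å, on its way to C3-O7 measuring 1.37 Å at the product end of the path. The blind forecast of 1.90 Å for C3-O7 at the transition state came out 0.13 Å too long, which counts as a hit.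

Lengths alone do not say how far a bond has come, and a second scale is needed; by bond order is meant the Wiberg bond order in the IAO basis, by charge the IAO charge, at B3LYP-D3(BJ)/def2-SVP. On that scale the saddle point has a bond order of 0.54 for C3-N6 at the transition state and a bond order of 0.42 for C3-O7. Set against the full change of each bond, C3-N6 stands at 39% of its change in bond order, and C3-O7 stands at 37% of its change in bond order. The calculation adds that at the transition state, C3-N6 and C3-O7 are about equally far along, with a synchronicity of 0.98 at the transition state. As to where on the path the saddle point lies, the blind forecast that the transition state would be central does not hold: the saddle point is early.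

The energies remain, and their convention has to be fixed: barriers are counted from the minimum at the reactant end of the path; unless something else is named they are given in electronic energy, in the gas phase, at ωB97M-V/def2-TZVP//B3LYP-D3(BJ)/def2-SVP. The two ends of the path are separated by a reaction energy of -27.8 kcal/mol in electronic energy between the minima at the two ends of the path at ωB97M-V/def2-TZVP//B3LYP-D3(BJ)/def2-SVP in the gas phase. Two other functionals were applied to the same structures. One yields a barrier in electronic energy above the minimum at the reactant end of the path at B3LYP-D3(BJ)/def2-SVP in the gas phase that comes to 28.7 kcal/mol. The other yields a barrier in electronic energy above the minimum at the reactant end of the path at M06-2X/def2-TZVP//B3LYP-D3(BJ)/def2-SVP in the gas phase that comes to 28.5 kcal/mol. The reference treatment returns a barrier in electronic energy above the minimum at the reactant end of the path at ωB97M-V/def2-TZVP//B3LYP-D3(BJ)/def2-SVP in the gas phase that comes to 29.0 kcal/mol. Regarding the height of the climb, the blind forecast of 38.0 kcal/mol for the barrier in electronic energy above the minimum at the reactant end of the path at ωB97M-V/def2-TZVP//B3LYP-D3(BJ)/def2-SVP in the gas phase came out 9.0 kcal/mol too high.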